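`C[C@@H:1](c1ccc(F)cc1)[CH2:2][O:9][CH:7]=[O:3]`

A methyl group, a para-fluorophenyl group and one hydrogen, H1, sit on C1 of the ester on the left of this drawing: `C[C@@H:1](c1ccc(F)cc1)[CH2:2][O:9][CH:7]=[O:3]>>C[C:1](c1ccc(F)cc1)=[CH2:2].[O:9]=[CH:7][OH:3]`. The step drawn here, read from left to right, is an ester pyrolysis (syn elimination of an acid from a carboxylic or carbonic ester).

The carbon next door, C2, is a methylene group, and it bears the ester oxygen O9. That oxygen is joined to C7, the formyl carbon, which carries its own hydrogen and a double bond to the carbonyl oxygen O3. The reactant `C[C@H:1]([CH2:2][O:9][CH:7]=[O:3])c1ccc(F)cc1` is thus a formate ester. Its chain of reacting atoms runs C1, C2, O9, C7, O3, with H1 on C1 at one end and the carbonyl oxygen at the other. C1 has four different groups on it as drawn and is a stereocentre. C2 has two hydrogens and no branch. The fluorine stands para on the benzene ring, and neither that ring nor the methyl group has a bond that changes in this step.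

Six bonds change in the same step. At the saddle point the reacting atoms form a ring of six atoms: C1, C2, O9, C7, O3 and H1. C2-O9 breaks, and that separates the molecule into two parts. On the carbon side, H1-C1 breaks and C1-C2 rises to a double bond. This part is the alkene `[CH2:2]=[C:1](C)c1ccc(F)cc1`, in which C1 keeps its methyl and para-fluorophenyl groups and bears no hydrogen. On the formyl side, H1-O3 forms, O9-C7 rises to a double bond and C7-O3 drops to a single bond. This part is formic acid, `[O:9]=[CH:7][OH:3]`, with O9 now the carbonyl oxygen and O3 the hydroxyl oxygen.

Counted from the reactant at its lowest located minimum; in this class one molecule passes through the saddle point; all at B3LYP-D3(BJ)/def2-SVP in the gas phase, the geometries and harmonic frequencies too. The energy that vibrations keep at absolute zero, the zero-point energy, differs between starting point and saddle point: that difference is added. In electronic energy 49.1 kcal/mol, with zero-point energy 44.2 kcal/mol: this reaction's correction comes to -4.9 kcal/mol. 208 reactions counted for the class: a median correction of -4.7 kcal/mol, four in five between -5.1 kcal/mol and -4.2 kcal/mol. Taking 4.7 kcal/mol off the electronic barrier of each of these reactions gave the one with zero-point energy to within 0.5 kcal/mol in at least four cases in five: the margin to keep. 49.1 kcal/mol less 4.7 kcal/mol leaves 44.4 kcal/mol; computed: 44.2 kcal/mol; the gap, 0.2 kcal/mol, lies inside the margin.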